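We put the reaction on the board: `O[C:6](O)=[O:9].C=[CH:8][O:3]N>>C=[CH:8][O:9][C:6](O)(O)[O:3]N`. On seeing these structures the forecaster thought of a four-centre exchange. Partner A is `[O:9]=[C:6](O)O`, which bears C6 and O9, and partner B is `C=[CH:8][O:3]N`, which bears O3 and C8. We read the drawing slowly. C6 carries two hydroxyl groups and the doubly bonded O9, C8 is the inner carbon of the vinyl group, and O3 sits between C8 and the amino nitrogen. C6-O3 forms, O9-C8 forms, C8-O3 breaks, and C6-O9 drops to a single bond. C6 ends up bearing four oxygens, and C8 holds O9 in place of O3. No hydrogen moves anywhere in the drawing.

The forecaster reasoned that no proton relay could widen the ring of C6, O9, C8 and O3. It reasoned that orbitals would line up poorly in such a square arrangement for the making of two single bonds and the breaking of another along with the loss of the carbonyl double bond. The forecaster judged C8-O3 to be a short and strong bond on a vinyl carbon. It thought O3, with its amino group, would make a poor leaving group. It reasoned that O9 would be a feeble nucleophile and that electron-rich C8 would be a poor electrophile. The forecaster concluded that nothing in the structures would help. It guessed a figure for the barrier from that. It pictured the breaking C8-O3 and the forming O9-C8 stretched to lengths close to each other. It expected a transition state lying centrally along the path.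

Now we go to the geometry, beginning with the bond that has to go, where the calculation has a C8-O3 distance of 1.35 Å at the reactant end of the path and then a C8-O3 distance of 1.74 Å at the transition state. The forecast of 1.85 Å for C8-O3 came out 0.11 Å too long, which counts as a hit. For the new bond to C8, the optimised structure has an O9-C8 distance of 1.77 Å, on the way to an O9-C8 distance of 1.36 Å at the product end of the path. The blind forecast of 1.95 Å for O9-C8 at the transition state came out 0.18 Å too long. We add the remaining new bond, with a C6-O3 distance of 1.67 Å and then a C6-O3 distance of 1.44 Å at the product end of the path. O9-C8 at the transition state, 1.77 Å, is longer than C6-O3, 1.67 Å.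

How far has each bond come? We need a scale for that. Bond orders are Wiberg bond orders in the IAO basis and charges are IAO charges, at B3LYP-D3(BJ)/def2-SVP. On the board we write C6-O3 with a bond order of 0.52 at the transition state, O9-C8 with a bond order of 0.50 and C8-O3 with a bond order of 0.53. The carbonyl bond stands beside them, with C6-O9 with a bond order of 1.21. The bond order of C6-O3 at the transition state, 0.52, and that of O9-C8, 0.50, are about the same. Measured against each bond's own two ends, C6-O3 stands at 59% of its change in bond order at the transition state, O9-C8 stands at 47% of its change in bond order and C8-O3 stands at 53% of its change in bond order. On average the three forming and breaking bonds stand at 53% of their change in bond order. Along the path the bonds change in one stage. On where the saddle point sits, the blind forecast that the transition state would be central holds: the saddle point is central.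

That leaves the energies, and we fix our convention. Unless something else is named, an energy here is an electronic energy at ωB97M-V/def2-TZVP on geometries from B3LYP-D3(BJ)/def2-SVP in the gas phase, and a barrier is counted from the complex of the two partners. For the two ends of the step the calculation gives a reaction energy in electronic energy between the minima at the two ends of the path at ωB97M-V/def2-TZVP//B3LYP-D3(BJ)/def2-SVP in the gas phase that comes to 11.8 kcal/mol. Now we ask how high the climb is. In the calculation, with the saddle point and the minima on both sides kept as optimised at B3LYP-D3(BJ)/def2-SVP, the barrier in electronic energy above the complex of the two partners in the gas phase comes to 72.2 kcal/mol at B3LYP-D3(BJ)/def2-SVP, 72.6 kcal/mol at M06-2X/def2-TZVP and 71.1 kcal/mol at ωB97M-V/def2-TZVP. The blind forecast of 58.0 kcal/mol for the barrier in electronic energy above the complex of the two partners at ωB97M-V/def2-TZVP//B3LYP-D3(BJ)/def2-SVP in the gas phase came out 13.1 kcal/mol too low.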